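Which bonds have to be broken and made in `N#C[C:2]1=[C:11](C#N)[C@H:10]2[CH2:9][CH2:3][C@@H:6]1[CH:8]=[C:4]2c1ccc(Br)cc1>>N#C[c:2]1[c:11](C#N)[cH:10][c:4](-c2ccc(Br)cc2)[cH:8][cH:6]1.[CH2:9]=[CH2:3]`? C10-C9 and C6-C3 break, and C3-C9 rises to a double bond.

As drawn, from left to right, this step is a retro-Diels-Alder loss of an alkene from a bicyclooctadiene to an arene.

What does the reactant hold at these atoms? The reactant `N#C[C:11]1=[C:2](C#N)[C@H:6]2[CH:8]=[C:4](c3ccc(Br)cc3)[C@@H:10]1[CH2:9][CH2:3]2` has two bridgehead carbons, C10 and C6, each bearing one hydrogen and joined by three two-carbon bridges. The saturated bridge runs from C10 through the methylene carbons C9 and C3 to C6. A second bridge, from C10 through C11 and C2 to C6, is drawn with a double bond between C11 and C2, and each of these two carbons bears a cyano group. The third, from C10 through C4 and C8 to C6, is drawn with a double bond between C4 and C8. C4 bears a bromophenyl group with its bromine in the para position, and C8 bears one hydrogen.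

Which atoms leave? C9 and C3 depart as ethene, `C=C`, each keeping its two hydrogens.

What remains? The two unsaturated bridges and the bridgehead carbons make up a ring of six carbons, and in `N#C[c:2]1[cH:6][cH:8][c:4](-c2ccc(Br)cc2)[cH:10][c:11]1C#N` that ring is a benzene ring. C10-C11, C10-C4, C2-C6 and C6-C8 gain double-bond character, and C11-C2 and C8-C4, the two drawn double bonds, become ring bonds of the arene. C10, C6 and C8 each bear one hydrogen in it, C2 and C11 carry the cyano groups on neighbouring ring carbons, and C4 carries the bromophenyl group, para to C2.

On geometries from B3LYP-D3(BJ)/def2-SVP throughout: electronic energies in the gas phase, with barriers from the reactant at its lowest located minimum.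

This step's barrier is 30.9 kcal/mol at B3LYP-D3(BJ)/def2-SVP and 28.3 kcal/mol at B3LYP-D3(BJ)/def2-TZVP: it moves by -2.6 kcal/mol.

For that change the class's median is -2.5 kcal/mol over 78 steps computed alike; eight of ten lie between -2.8 kcal/mol and -2.1 kcal/mol; this step lies inside that span.

The barrier at B3LYP-D3(BJ)/def2-SVP with the class's median added came within 0.4 kcal/mol of the barrier at B3LYP-D3(BJ)/def2-TZVP in eight of ten or more of these steps: allow for as much on a next step of the class.

Tried on this step: 28.4 kcal/mol expected, 28.3 kcal/mol found at B3LYP-D3(BJ)/def2-TZVP: off by 0.1 kcal/mol, inside the allowance. B3LYP-D3(BJ)/def2-TZVP puts this step's barrier too low: on the same geometries ωB97M-V/def2-TZVP gives 36.7 kcal/mol.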